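Let us start from what stands on the board. The methyl member is `C/[N:9]=[C:7](\C)[CH:1]=[CH2:4]`, the hydroxy member is `C/[N:9]=[C:7](\O)[CH:1]=[CH2:4]`. In both we have a chain of four reacting atoms, C4, C1, C7 and N9, with a methyl group on N9 and hydrogens on C1 and C4. The chain folds onto itself: C4-N9 forms, and the product is a ring of four atoms, `C[C:7]1=[CH:1][CH2:4][N:9]1C` in one case and `C[N:9]1[CH2:4][CH:1]=[C:7]1O` in the other. Along the way C1-C4 drops to a single bond, C7-N9 drops to a single bond, and C7-C1 rises to a double bond.

The one thing we change is the group on C7. C7 takes no part in the new bond. It is an inner atom of the chain, directly joined to N9, which does take part, and it belongs to two of the bonds that change their order.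

What would one say with the structures alone? The forecaster reasoned that the oxygen lone pair of the hydroxy group conjugates with the carbon-nitrogen double bond of the reactant. It reasoned that this conjugation would be weakened once the double bond has moved to C7-C1, and that the transition state would already feel part of that loss. The methyl group was thought to change little along the path. The forecaster expected the hydroxy member to have to give back some of its conjugation, and it expected the methyl member to react more easily. It thought the effect would stay limited, since the group sits on a carbon outside the forming bond.

Before any energy goes on the board, our convention: what follows is electronic energy at ωB97M-V/def2-TZVP on geometries from B3LYP-D3(BJ)/def2-SVP in the gas phase wherever nothing else is named, with each barrier counted from the minimum at the reactant end of the path. On the order of the two barriers, the blind forecast that the methyl member would have the lower barrier holds: the barrier in electronic energy above the minimum at the reactant end of the path at ωB97M-V/def2-TZVP//B3LYP-D3(BJ)/def2-SVP in the gas phase for the methyl member, 45.7 kcal/mol, is lower than that for the hydroxy member, 49.5 kcal/mol. Read from one member to the other, the barrier in electronic energy above the minimum at the reactant end of the path at ωB97M-V/def2-TZVP//B3LYP-D3(BJ)/def2-SVP in the gas phase of the hydroxy member lies 3.8 kcal/mol above that of the methyl member. The blind forecast of 2.0 kcal/mol for the gap by which the methyl member would lie below the other, both barriers taken in electronic energy above the minimum at the reactant end of the path at ωB97M-V/def2-TZVP//B3LYP-D3(BJ)/def2-SVP in the gas phase, came out 1.8 kcal/mol too small, which counts as a hit.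

Now we look at each saddle point, where the reacting atoms form a ring of four atoms. A word on the quantities: bond orders are Wiberg bond orders in the IAO basis and charges are IAO charges, at B3LYP-D3(BJ)/def2-SVP. The bond to ask about is C4-N9, and here the share of its change in bond order that C4-N9 has made at the transition state of the methyl member, 56%, and that at the transition state of the hydroxy member, 55%, are about the same. As to position on the path, the transition state is central in both members. N9 is the neighbour of the varied carbon, and in the calculation the charge on N9 at the transition state of the hydroxy member, -0.29 e, is more negative than that at the transition state of the methyl member, -0.26 e. At the other end of the new bond we find -0.13 e on C4 at the transition state of the methyl member and -0.11 e on C4 at the transition state of the hydroxy member.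

Where does each step end? For the azetine products, the reaction energy in electronic energy between the minima at the two ends of the path at ωB97M-V/def2-TZVP//B3LYP-D3(BJ)/def2-SVP in the gas phase for the methyl member, 13.6 kcal/mol, is lower than that for the hydroxy member, 19.9 kcal/mol.

The geometry's own level comes at the end of our board. The methyl member has a barrier of 45.0 kcal/mol in electronic energy above the minimum at the reactant end of the path at B3LYP-D3(BJ)/def2-SVP in the gas phase for the methyl member. The hydroxy member has a barrier of 48.8 kcal/mol in electronic energy above the minimum at the reactant end of the path at B3LYP-D3(BJ)/def2-SVP in the gas phase for the hydroxy member.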